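`CCC[C:8]1=[CH:9][CH:2]=[CH:7][C@@H:5]1[B:6](C)C`

Look at the two neighbouring ring carbons that carry the substituents: C5 bears a dimethylboryl group and one hydrogen, and next to it C8 bears a propyl chain. The step as drawn runs `CCC[C:8]1=[CH:9][CH:2]=[CH:7][C@@H:5]1[B:6](C)C>>CCC[C:8]1=[CH:5][C@@H:7]([B:6](C)C)[CH:2]=[CH:9]1`. As drawn, from left to right, this step is a [1,5]-sigmatropic shift of a boryl group around a cyclopentadiene ring.

What does the ring of the reactant contain? Count five carbons: C5, C8, C9, C2 and C7. Four of them are double-bond carbons, with one double bond between C8 and C9 and the other between C2 and C7. C5 is the one saturated ring atom, bonded to C8 on one side and to C7 on the other. Boron, B6, carries two methyl groups as well as its bond to C5. C7, C9 and C2 each carry one hydrogen.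

Which bonds change? At boron, B6-C5 breaks and B6-C7 forms. In the ring, C5-C8 rises to a double bond, and C9-C8 drops to a single bond. C2-C9 rises to a double bond, and C7-C2 drops to a single bond. Every change in the ring is one of bond order, and the ring keeps its five carbons.

What is new in `CCC[C:8]1=[CH:5][C@@H:7]([B:6](C)C)[CH:2]=[CH:9]1`? C7 is now the saturated ring atom, holding a hydrogen and the dimethylboryl group, while C5 holds a hydrogen and a double bond to C8. The propyl chain stays on C8, and C5 now stands between C8 and the carbon that bears boron.

The geometries come from B3LYP-D3(BJ)/def2-SVP; the barriers, electronic energies in the gas phase, count from the reactant at its lowest located minimum. This step's barrier reads 3.6 kcal/mol at B3LYP-D3(BJ)/def2-SVP and 4.6 kcal/mol at B3LYP-D3(BJ)/def2-TZVP, a move by +1.0 kcal/mol. Over 44 steps of the class, computed alike, that change has a median of +0.7 kcal/mol; its middle eight tenths run from +0.3 kcal/mol to +0.8 kcal/mol: this step lies over the upper end of that span. In eight of ten or more of these steps the class's median, added to the barrier at B3LYP-D3(BJ)/def2-SVP, gave the barrier at B3LYP-D3(BJ)/def2-TZVP to within 0.4 kcal/mol: on a next step of the class computed alike allow for that much. For this step too the sum came within the allowance: 4.3 kcal/mol, 0.3 kcal/mol from its barrier at B3LYP-D3(BJ)/def2-TZVP; that allowance is the span's longer side: a step can lie beyond the nearer end of the span and within the allowance; taken as it is, the barrier at B3LYP-D3(BJ)/def2-SVP misses that at B3LYP-D3(BJ)/def2-TZVP by 1.0 kcal/mol; this step is itself among the 44 steps counted.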